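Before any number, look at what sits on the atoms that react. Here is the methoxymethyl member as drawn: `COC/[CH:7]=[CH:2]/[CH:8]=[CH2:1].c1coc([CH:3]=[O:6])n1>>COC[C@@H:7]1[CH:2]=[CH:8][CH2:1][O:6][C@@H:3]1c1ncco1`. Two molecules come in. The aldehyde `[O:6]=[CH:3]c1ncco1` has its carbonyl carbon, C3, attached directly to an oxazole ring, and its carbonyl oxygen is O6. The diene `[CH2:1]=[CH:8]/[CH:2]=[CH:7]/COC` has a bare methylene end at C1, and at its other end C7 carries the methoxymethyl group.

What has to happen to them? Two bonds form: C7-C3 forms and C1-O6 forms. The carbonyl carbon therefore ends up joined to the carbon that carries the group. In the drawn product, C2-C8 rises to a double bond, C7-C2 drops to a single bond, C8-C1 drops to a single bond and C3-O6 drops to a single bond. You can now trace the new ring in `COC[C@@H:7]1[CH:2]=[CH:8][CH2:1][O:6][C@@H:3]1c1ncco1`: C7, C2, C8, C1, O6 and C3, six atoms with one oxygen among them. The oxazole ring stays on C3, and the group stays on C7, right beside it.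

What differs from member to member? The aldehyde is the same throughout, and in every member the reacting atoms form a ring of six atoms at the transition state. The one thing that changes is the group on C7, an atom that takes part directly in a new bond. You can sort the groups by the atom that touches C7. Two of them reach it through carbon: the methoxymethyl group you have just seen and the methyl group in `[CH2:1]=[CH:8]/[CH:2]=[CH:7]/C`. In the first of these, an oxygen stands one carbon away from C7. The other two put a different element directly on C7: sulfur in the methylthio member `C=C/C=C/SC` and fluorine in the fluoro member `C=C/C=C/F`.

What would you guess from these drawings alone? The forecaster reasoned that the barrier would depend mainly on how much electron density the diene could push toward the forming bonds. The forecaster expected that the methylthio group would be the strongest donor and would give the lowest barrier. It reasoned that the methyl group would come next. The forecaster argued that the oxygen of the methoxymethyl group would weaken the donation and would place that member behind the methyl member. The forecaster expected that the fluoro group would deplete C7 and would give the highest barrier.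

Now to the energies, where energies are given in electronic energy at ωB97M-V/def2-TZVP//B3LYP-D3(BJ)/def2-SVP in the gas phase and a barrier is counted from the separated molecules, unless something else is named. How high are the barriers?

The blind forecast that the barriers would rise in the order the methylthio member, the methyl member, the methoxymethyl member and the fluoro member does not hold: in rising order of the barrier in electronic energy above the separated molecules at ωB97M-V/def2-TZVP//B3LYP-D3(BJ)/def2-SVP in the gas phase: the methoxymethyl member, 20.6 kcal/mol; the methyl member, 22.4 kcal/mol, and the methylthio member, 22.9 kcal/mol, about the same; the fluoro member, 24.5 kcal/mol. Keep in view a range of 3.9 kcal/mol between the lowest and the highest value of the barrier in electronic energy above the separated molecules at ωB97M-V/def2-TZVP//B3LYP-D3(BJ)/def2-SVP in the gas phase in the series.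

Which other quantity moves from member to member? Start with the reaction as a whole: how much energy does the ring closure give back? In the calculation, in rising order of the reaction energy in electronic energy between the separate, relaxed molecules of the two sides at ωB97M-V/def2-TZVP//B3LYP-D3(BJ)/def2-SVP in the gas phase: the methoxymethyl member, -27.4 kcal/mol; the fluoro member, -26.2 kcal/mol, and the methylthio member, -25.3 kcal/mol, and the methyl member, -25.2 kcal/mol, about the same.

Next, step inside the transition state, with one convention to settle first: charges are IAO charges and bond orders are Wiberg bond orders in the IAO basis, at B3LYP-D3(BJ)/def2-SVP. The transition state is central in all four members. At the transition state of the methoxymethyl member, C1-O6 and C7-C3 are about equally far along.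

How long are the forming bonds at this point? Begin with the one at the carbon that carries the group. In the optimised structures, in rising order of the length of C7-C3 at the transition state: the fluoro member, 2.10 Å, and the methyl member, 2.11 Å, about the same; the methoxymethyl member, 2.15 Å; the methylthio member, 2.22 Å.

And does the barrier go with the C7-C3 distance?

Among the four members, in three of the four pairs that differ in both, the lower barrier in electronic energy above the separated molecules at ωB97M-V/def2-TZVP//B3LYP-D3(BJ)/def2-SVP in the gas phase goes with the longer C7-C3 distance at the transition state, in the other one with the shorter; in one further pair the barrier differs though that distance does not.

Now take the other forming bond. At the same point on the path, in rising order of the length of C1-O6 at the transition state: the methylthio member, 1.84 Å; the methoxymethyl member, 1.92 Å, and the methyl member, 1.94 Å, and the fluoro member, 1.95 Å, about the same.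

One atom remains to inspect: C7 itself, where the groups are attached. The computed charges give this sequence for it: in rising order of the charge on C7 at the transition state: the methylthio member, -0.26 e; the methoxymethyl member, -0.14 e; the methyl member, -0.11 e; the fluoro member, 0.15 e.

Does the barrier go with the charge on C7?

Among the four members, in four of the five pairs that differ in both, the lower barrier in electronic energy above the separated molecules at ωB97M-V/def2-TZVP//B3LYP-D3(BJ)/def2-SVP in the gas phase goes with the more negative charge on C7 at the transition state, in the other one with the more positive.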